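What is changed between the two structures, and where? In `[CH3:7][CH:2]([OH:1])C[C:6](N)=[O:9]` an amino group sits directly on C6; in `[CH3:7][CH:2]([OH:1])C[C:6](=[O:9])CN` an aminomethyl group sits there, with a methylene unit between the nitrogen and C6. Everything else is drawn alike. C6 is a reacting atom: it is the carbonyl carbon, and it takes up the methyl carbon C7.

The labelled step of the amino member is `N[C:6](C[CH:2]([OH:1])[CH3:7])=[O:9]>>N[C:6](C[CH:2]=[O:1])([OH:9])[CH3:7]`. Read off the drawing, C7-C6 forms and O9-H1 forms, while C2-C7 breaks and O1-H1 breaks. The reacting atoms close a ring of six atoms at the saddle point. In the product C2-O1 is drawn as a double bond and C6-O9 as a single bond.

What has to be known before any energy is quoted? The convention: energies are given in electronic energy at B3LYP-D3/TZVP in the gas phase, unless something else is named, and a barrier is counted from the reactant as the data set optimised it on its own. The energies are the RGD1 data set's own, at B3LYP-D3/TZVP; the set assigned each saddle point to its reaction with a trained classifier and reports no path followed from any of them at a DFT level; bond orders and charges are ours, at B3LYP-D3(BJ)/def2-SVP on the data set's geometries.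

How high is the barrier in each case? The calculation gives a plain answer: from the amino member to the aminomethyl member the barrier in electronic energy at B3LYP-D3/TZVP in the gas phase (above the reactant as the data set optimised it on its own) goes down by 3.1 kcal/mol, from 74.5 kcal/mol to 71.4 kcal/mol.

What does the saddle point look like in each member? A measure is needed for that: the bond orders are of Wiberg's kind, in the IAO basis, at B3LYP-D3(BJ)/def2-SVP on the data set's geometries. The varied group stands on C6. The bond to ask about next is C7-C6, and the calculation finds that the two members are about the same in the share of its change in bond order that C7-C6 has made and the synchronicity, all at the transition state. Within each member, at the transition state of the amino member, C2-C7 is further along than C7-C6, and at the transition state of the aminomethyl member, C7-C6 is less advanced than C2-C7.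

O9 is the neighbour of C6 and receives H1. How far has that bond come? The calculation finds that the share of its change in bond order that O9-H1 has made at the transition state of the amino member, 82%, is larger than that at the transition state of the aminomethyl member, 68%. The same hydrogen leaves O1. On the two bonds to H1: O1-H1 and O9-H1 are about equally far along at the transition state of the amino member, and at the transition state of the aminomethyl member, O1-H1 and O9-H1 are about equally far along.

And the carbon-carbon bond that gives up the methyl group? Here the share of its change in bond order that C2-C7 has made at the transition state of the amino member, 64%, is larger than that at the transition state of the aminomethyl member, 56%. Over the four bonds, the calculation finds that the mean share of their change in bond order that the four forming and breaking bonds have made at the transition state of the aminomethyl member, 56%, is smaller than that at the transition state of the amino member, 65%.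

What energy separates the two sides of the step? By the calculation, the reaction energy in electronic energy at B3LYP-D3/TZVP in the gas phase (between the molecules of the two sides, each as the data set optimised it on its own) for the amino member, 19.7 kcal/mol, is higher than that for the aminomethyl member, 5.4 kcal/mol.

Which share at the transition state goes with the barrier in this pair?

In this pair the lower barrier in electronic energy at B3LYP-D3/TZVP in the gas phase goes with the smaller share of its change in bond order that O1-H1 has made at the transition state.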